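How high is the barrier that the saturated ring of this compound must cross as it folds out of its starting shape? The answer begins with the structure: `CNC(=O)Nc1ccc(-c2nc(N3C[C@H]4CC[C@@H](C3)O4)c3cn[n:3]([CH:2]4[CH2:1][CH2:9][C:4]([O:5]C)([O:8]C)[CH2:6][CH2:7]4)c3n2)cc1`. OrbMol v2 (a neural network potential) produced the geometries and energies. Its core is a pyrazole fused to a pyrimidine. The pyrimidine carries a phenyl ring with a methylurea at the para position, and it also carries an ethylene-bridged morpholine joined through its ring nitrogen. The pyrazole nitrogen N3 bonds to C2, a member of the saturated ring C2-C7-C6-C4-C9-C1. Across that ring from C2 stands C4, the ketal carbon, which holds O5 and O8, each capped by a methyl group. C2 keeps a single hydrogen beside its bond to N3, and C1, C9, C6 and C7 are plain methylene carbons. The motion followed here belongs to this ring, while the fused core and the bridged morpholine hang from it at N3. No bond forms or breaks: this is a cyclohexane ring moving out of its chair. The drawing leaves the shape open. Which chair does the ring occupy, with substituents at both C2 and C4? What shape does it reach, and how deep is its pucker at each point? The chair is the one in which N3 on C2 is equatorial, O8 on C4 is axial and O5 on C4 is equatorial. A chair with an axial group need not be the lower of the ring's two chairs. A chair stands at the start and a twist-boat at the end. The ring's puckering amplitude is 0.58 Å in the chair, 0.60 Å in the transition structure and 0.77 Å in the twist-boat. The potential approximates ωB97M-V in def2-TZVPD. The energies follow along this same path, and the question of the opening returns. Gas-phase electronic energy is meant, counted from the first minimum. The path out of the chair crosses a 10.5 kcal/mol barrier. The path started from a single initial conformer. The end lies 5.8 kcal/mol above the start. The twist-boat holds its place against 4.7 kcal/mol for the reverse step. Other ways out of this chair, and the other chair, were not computed.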